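`N#C[C:8]1=[C:3](C#N)[C@H:10]2[CH2:5][CH2:1][C@@H:6]1[CH:4]=[C:11]2C1CCC1`

The bonds to settle are C10-C5, C6-C1 and C1-C5: what becomes of them in `N#C[C:8]1=[C:3](C#N)[C@H:10]2[CH2:5][CH2:1][C@@H:6]1[CH:4]=[C:11]2C1CCC1>>N#C[c:8]1[c:3](C#N)[cH:10][c:11](C2CCC2)[cH:4][cH:6]1.[CH2:5]=[CH2:1]`, and how high is the barrier of this step?

The step drawn here, read from left to right, is a retro-Diels-Alder loss of an alkene from a bicyclooctadiene to an arene.

C10-C5 and C6-C1 break. C1-C5, a single bond between two methylene carbons in the reactant `N#C[C:3]1=[C:8](C#N)[C@H:6]2[CH:4]=[C:11](C3CCC3)[C@@H:10]1[CH2:5][CH2:1]2`, rises to a double bond in ethene, `[CH2:5]=[CH2:1]`. The reactant is a bicyclic molecule with two bridgehead carbons, C10 and C6, each bearing one hydrogen. Three two-carbon bridges join them. In one, C3 and C8 are linked by a double bond and each carries a cyano group. In another, C11 and C4 are linked by a double bond, with a cyclobutyl group on C11 and a hydrogen on C4. The third is the methylene pair C5 and C1. C10 is bonded to C3, C11 and C5, and C6 is bonded to C8, C4 and C1. The atoms C8, C3, C10, C11, C4 and C6 make up a six-membered ring in the reactant, and this ring is the arene of `N#C[c:8]1[cH:6][cH:4][c:11](C2CCC2)[cH:10][c:3]1C#N`. C10-C3, C10-C11, C8-C6 and C6-C4, single as drawn in the reactant, gain double-bond character in that ring. C3-C8 and C4-C11, drawn double in the reactant, are ring bonds of the arene. In the arene, C11 stands para to C8 and meta to C3.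

Barriers are told in electronic energy, at B3LYP-D3(BJ)/def2-SVP; the structures are the gas-phase ones throughout, and a solvent model is laid on them in single-point calculations; the zero of every barrier is the reactant at its lowest located minimum. This step's barrier is 31.2 kcal/mol in the gas phase and 30.6 kcal/mol in a conductor-like polarizable continuum model of toluene, and the shift is -0.6 kcal/mol. In the class as counted, 158 steps, the same change of medium shifts the barrier by -0.4 kcal/mol in the median, and by -0.6 kcal/mol to -0.1 kcal/mol in eight of ten; this step, itself counted, lies at the lower edge of that span. As for a further step of this class, take 0.4 kcal/mol off its barrier in the gas phase to estimate the one in the conductor-like model of toluene; that estimate has a margin of 0.3 kcal/mol (so far does the span reach from its median); such a margin leaves the continuum model's own error aside; more than half of the median shift is margin here (0.3 kcal/mol of 0.4 kcal/mol): the direction carries to a further step, the size much less so. Worked through for this step, 31.2 kcal/mol less 0.4 kcal/mol equals 30.8 kcal/mol; computed in the conductor-like model of toluene, the barrier is 30.6 kcal/mol, and that leaves 0.2 kcal/mol, inside the margin; the barrier in the gas phase, left as it is, lies 0.6 kcal/mol from the value computed in the conductor-like model of toluene.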